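What does a reader see first in `[H]/N=[CH:6]\[C:1](=[O:3])[CH:4]=[C:7](N)N` and `[H]/N=[CH:6]\[C:7](N)(N)[CH:4]=[C:1]=[O:3]`? The forecaster pictured a migration of a carbon group across a chain of three carbons. The iminomethyl carbon C6 sits on the carbonyl carbon C1 in the starting structure and on the diamino carbon C7 in the product. C1-C6 breaks and C7-C6 forms. C4 lies between C1 and C7 and keeps both neighbours throughout.

How hard should such a shift be? The forecaster reasoned that a thermal shift of this kind across an allyl-type fragment would be electronically disfavoured, so that the barrier should be high. It thought that the two amino groups on C7 could push electron density toward C4 and C1, and that this should ease the passage of C6. The forecaster argued that C7 would end as a saturated carbon cut off from the conjugation of the starting enaminone. It reasoned that a ketene would be an energetically poor partner beside a conjugated ketone, so the product should lie above the reactant. From that the forecaster inferred a late transition state, one that should look like the product. In the forecaster's view the breaking bond should already be long there, and the forming bond should be comparatively short.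

What has to be known before any of this can be weighed? The geometry at the saddle point comes before any energy. Of the five labelled atoms, four make up a ring at the transition state, and C1-O3, a bond that is drawn double on both sides and changes only in its computed order, lies outside that ring. As for the course of the path, the path has a single stage.

How far from C7 does the migrating carbon stand? The optimised saddle point has C7-C6 at 2.10 Å at the transition state, and the bond settles to C7-C6 at 1.54 Å at the product end of the path. The blind forecast of 2.05 Å for C7-C6 at the transition state is 0.05 Å shorter than the calculated value and counts as a hit.

And the bond that C6 is leaving? It starts with C1-C6 at 1.52 Å at the reactant end of the path, and the saddle point shows C1-C6 at 2.05 Å at the transition state. On this second distance, the forecast of 2.25 Å for C1-C6 is 0.20 Å longer than the calculated value.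

Lengths alone do not say how much bonding remains, and a definition is needed here: by bond order is meant the Wiberg bond order in the IAO basis, by charge the IAO charge, at B3LYP-D3(BJ)/def2-SVP. In the calculation C6 carries a bond order of 0.36 for C7-C6 at the transition state and a bond order of 0.36 for C1-C6. What of the chain itself? The computed structure has a bond order of 1.56 for C1-C4 and a bond order of 1.01 for C7-C4. The carbonyl outside the ring shows a bond order of 1.84 for C1-O3.

Where along the change does that place the saddle point? Bond by bond, C7-C6 stands at 39% of its change in bond order, and C1-C6 stands at 63% of its change in bond order. Then the mean: on average the two forming and breaking bonds stand at 51% of their change in bond order. Regarding the position of the transition state, the blind forecast that the transition state would be late does not hold: the saddle point is central.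

What remains is the energy, and that needs a convention: barriers are counted from the minimum at the reactant end of the path; unless something else is named they are given in electronic energy, in the gas phase, at M06-2X/def2-TZVP//B3LYP-D3(BJ)/def2-SVP. Between the two ends the calculation finds a reaction energy of 19.7 kcal/mol in electronic energy between the minima at the two ends of the path at M06-2X/def2-TZVP//B3LYP-D3(BJ)/def2-SVP in the gas phase. How high is the pass between them? The migration of C6 meets a barrier in electronic energy above the minimum at the reactant end of the path at M06-2X/def2-TZVP//B3LYP-D3(BJ)/def2-SVP in the gas phase that comes to 62.6 kcal/mol. For this height, the blind forecast of 46.0 kcal/mol for the barrier in electronic energy above the minimum at the reactant end of the path at M06-2X/def2-TZVP//B3LYP-D3(BJ)/def2-SVP in the gas phase lies 16.6 kcal/mol under the calculated value.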